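Notes to self, starting at the reactant end of the path: every bond is still as drawn on the left, and there are two separate molecules. The whole step as drawn: `N#CC[N:8]=[N+:5]=[N-:6].C[C:9]([N+](=O)[O-])=[CH2:3]>>C[C@@:9]1([N+](=O)[O-])[N:8](CC#N)[N:5]=[N:6][CH2:3]1`. As drawn, from left to right, this step is a 1,3-dipolar cycloaddition of an azide to an alkene.

Take the left-hand molecule. Its azide is a chain of three nitrogens, N8, N5 and N6, with a formal plus charge on N5 and a formal minus charge on N6. N8 is the one nitrogen of the chain that carries a substituent: a methylene carbon, which in turn holds the cyano group. The cyano group therefore stands one carbon away from a reacting atom, and not on one. N6 is the bare terminal nitrogen.

Now the right-hand molecule. Its carbon-carbon double bond runs between C9 and C3. C3 is the methylene end, with two hydrogens and no substituent. C9 is the substituted end and carries two groups: a methyl group, and a nitro group bonded to it through nitrogen. The nitro group keeps its own formal charges on both sides of the arrow.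

What has to change: two bonds form, each joining an end of the azide chain to an end of the alkene. N8-C9 forms between the substituted nitrogen and the substituted carbon. N6-C3 forms between the bare terminal nitrogen and the methylene end. N8-N5 drops to a single bond, and C9-C3 drops to a single bond. Nothing breaks outright in the drawing: atoms joined on the left stay joined on the right.

On the right, C9, N8, N5, N6 and C3 make up a five-membered ring, with a double bond drawn between N5 and N6 and the azide's formal charges gone. N8 now has three single bonds, to C9, to N5 and to the methylene carbon of its side chain. C9 is a ring carbon bearing four different groups, drawn with a defined configuration. The nitro group and the cyano-bearing side chain end up on neighbouring ring atoms, and C3 is a ring methylene between N6 and C9.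

A bond's progress is the share made of its change in Wiberg bond order from end to end of the path; the energies, electronic, in the gas phase, at B3LYP-D3(BJ)/def2-SVP, count from the complex of the two partners. This step's barrier is 20.6 kcal/mol and its reaction energy -21.7 kcal/mol. The saddle point in numbers: N8-C9 2.15 Å (bond order 0.31) and N6-C3 2.03 Å (bond order 0.43). 36%: so far, on the mean, the two forming bonds have come at the saddle point; over 434 steps of the class, computed alike, the median is 35%, and the middle eight tenths run from 26% to 39%: this step lies inside that span. Of these steps the half with a reaction energy of -21.0 kcal/mol or under has its saddle points at a median of 34%, the other half at 37%: in this class the bonds have come less far at the saddle points of the more downhill steps; this step is of the more downhill half. Beside two other classes computed alike, from the most downhill on, each with its median reaction energy and the median of how far the bonds have come at its saddle points: 274 steps of the kind a retro-Diels-Alder loss of dinitrogen from a 3,6-dihydropyridazine to a diene: -31.5 kcal/mol, 38%; this step's own class, 434 steps: -21.0 kcal/mol, 35%; 128 steps of the kind a loss of dihydrogen from a five-membered ring (a 1,4-elimination across the ring): +10.1 kcal/mol, 47%. In this step's class the bonds have come within 9 points of the class's median in eight of ten or more of the steps: so much to allow for on a next step of the class; less far the more downhill that next step is.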